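`C=[C:6](C)[C:7](=O)[C@@H:2](C)[C:8](=O)O`

Four atoms make up the ring in which everything changes at the saddle point: C6, C7, C2 and C8. What has to be known before any energy is quoted? To begin with, what the step does to the molecule. The reactant is `C=[C:6](C)[C:7](=O)[C@@H:2](C)[C:8](=O)O`. In it, C7 is a ketone carbon that carries the alkenyl carbon C6 on one side and the stereocentre C2 on the other, and C2 in turn carries the acid carbon C8. The products are `C[CH:2]=[C:7]=O` and `C=[C:6](C)[C:8](=O)O`. Reading one side against the other, C7-C6 breaks and C2-C8 breaks, while C8-C6 forms. C2-C7 rises to a double bond, leaving a ketene. The acid group has thus changed places, from C2 to C6, and the molecule has come apart into two.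

Where do the geometries come from, and from where is the climb counted? For all energies below, barriers are counted from the minimum at the reactant end of the path; unless something else is named they are given in electronic energy, in the gas phase, at B3LYP-D3(BJ)/def2-SVP. The saddle point and the minima on both sides of it were optimised there; each other level is a single point on those structures.

Two questions are then open. What does the dispersion term do to the barrier of this step? And what does a change of level do to it?

On the dispersion term: at B3LYP-D3(BJ)/def2-SVP, in electronic energy, the D3(BJ) dispersion term moves the barrier, counted from the minimum at the reactant end of the path, by 1.0 kcal/mol, which counts as about the same.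

On the change of level: in electronic energy in the gas phase, the change from B3LYP-D3(BJ)/def2-SVP to ωB97M-V/def2-TZVP//B3LYP-D3(BJ)/def2-SVP moves the barrier, counted from the minimum at the reactant end of the path, by 0.2 kcal/mol, which counts as about the same.

How high, then, is the barrier itself at each of the three levels? For this four-membered saddle point, the barrier in electronic energy above the minimum at the reactant end of the path in the gas phase, always with the saddle point and the minima on both sides as optimised at B3LYP-D3(BJ)/def2-SVP, comes to 88.4 kcal/mol at B3LYP-D3(BJ)/def2-SVP, 89.3 kcal/mol at B3LYP/def2-SVP and 88.6 kcal/mol at ωB97M-V/def2-TZVP.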